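Start with the two partners as drawn. In `COc1ccc([C:1]#[N+:9][CH2-:2])cc1` the carbon C1 carries a para-methoxyphenyl ring and is tied by a triple bond to N9, which bears the formal positive charge. On the other side of N9 sits the methylene end C2 with the formal negative charge. The second partner, `CO[CH:8]=[CH2:4]`, is a vinyl ether: C8 carries the methoxy group and C4 is the unsubstituted methylene end of the double bond.

The product `COc1ccc([C:1]2=[N:9][CH2:2][CH2:4][C@@H:8]2OC)cc1` is a five-membered ring. To get there, C1-C8 forms and C2-C4 forms, which puts the methoxy-bearing carbon next to the aryl-bearing carbon. C8-C4 drops to a single bond, and C1-N9 drops from a triple to a double bond. The formal charges on N9 and C2 are gone in the product, and C8 becomes a stereocentre.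

The saddle point and the minima on both sides of it were optimised at B3LYP-D3(BJ)/def2-SVP in the gas phase. The other levels are single points on those structures. That leaves two plain questions for somebody who only wants to quote a number. What does a change of level do to the barrier of this step? And how high is the barrier at each level?

A word on bookkeeping comes before any energy: barriers are counted from the separated molecules; unless something else is named they are given in electronic energy, in the gas phase, at B3LYP-D3(BJ)/def2-SVP.

The shifts come before the barriers, beginning with the level that keeps the name of the geometry's own functional. Here, going from B3LYP-D3(BJ)/def2-SVP to B3LYP/6-31G(d)//B3LYP-D3(BJ)/def2-SVP, in electronic energy in the gas phase, raises the barrier, counted from the separated molecules, by 6.1 kcal/mol (this shift includes the effect of dropping the dispersion correction). Next come the two levels of the other name, taken one basis set after the other. With the first of them, going from B3LYP-D3(BJ)/def2-SVP to M06-2X/6-31G(d)//B3LYP-D3(BJ)/def2-SVP, in electronic energy in the gas phase, moves the barrier, counted from the separated molecules, by 0.8 kcal/mol, which counts as about the same. With the second, going from B3LYP-D3(BJ)/def2-SVP to M06-2X/6-311+G(d,p)//B3LYP-D3(BJ)/def2-SVP, in electronic energy in the gas phase, raises the barrier, counted from the separated molecules, by 2.8 kcal/mol.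

Now the barriers themselves, in the same order of levels. The starting value for this cycloaddition is a 6.1 kcal/mol barrier in electronic energy above the separated molecules at B3LYP-D3(BJ)/def2-SVP in the gas phase. The first single point yields a 12.2 kcal/mol barrier in electronic energy above the separated molecules at B3LYP/6-31G(d)//B3LYP-D3(BJ)/def2-SVP in the gas phase. After it stands a 6.9 kcal/mol barrier in electronic energy above the separated molecules at M06-2X/6-31G(d)//B3LYP-D3(BJ)/def2-SVP in the gas phase. The remaining level returns an 8.9 kcal/mol barrier in electronic energy above the separated molecules at M06-2X/6-311+G(d,p)//B3LYP-D3(BJ)/def2-SVP in the gas phase.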